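`CO[c:8]1[cH:3][cH:2]o[cH:1]1.COC(=O)[CH:4]=[O:7]`

The methoxy group sits on C8 of the furan `CO[c:8]1[cH:3][cH:2]o[cH:1]1`, and C8 is bonded directly to C1. C1 carries a hydrogen and is also bonded to the ring oxygen. That oxygen links it to C2, the other carbon beside the oxygen. C2 carries a hydrogen as well, and so does C3, the carbon between C2 and C8. The methoxy group therefore stands next to one reacting end of the furan, C1, and two carbons away from the other, C2. In the partner `COC(=O)[CH:4]=[O:7]`, the reacting atoms are the aldehyde carbon C4 and its oxygen O7. C4 bears one hydrogen and the methyl ester group.

The whole change is `CO[c:8]1[cH:3][cH:2]o[cH:1]1.COC(=O)[CH:4]=[O:7]>>COC(=O)[C@@H:4]1[C@H:2]2O[C@H:1]([C:8](OC)=[CH:3]2)[O:7]1`. In the same step, C2-C4 forms as a new carbon-carbon bond and C1-O7 forms as a new carbon-oxygen bond. C4-O7 drops to a single bond. C8-C1 drops to a single bond, C2-C3 drops to a single bond, and C3-C8 rises to a double bond. At the transition state the reacting atoms form a ring of six atoms, and its shape is endo, with the ester carbonyl group s-cis to the reacting C4-O7 double bond.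

The product `COC(=O)[C@H:4]1[O:7][C@@H:1]2O[C@H:2]1[CH:3]=[C:8]2OC` is a bridged bicycle that holds every atom of both partners. C1 and C2 are its bridgeheads, linked three ways: through the old ring oxygen, through C8 and C3, and through O7 and C4. The bicycle contains two five-membered rings and one six-membered ring. The methoxy group stays on C8, at one end of the one carbon-carbon double bond left in the skeleton, and C3 with its hydrogen is at the other end. The ester group stays on C4, which is now a ring carbon bonded to C2 and O7. C1 now holds two oxygens, the old ring oxygen and O7, along with its hydrogen and C8.

33 reactions that we have computed ourselves make up a card of this reaction's class: each, as drawn, a hetero-Diels-Alder reaction of a diene with a heterodienophile, each with a path that joins its two ends; all of them are computed here along the path that takes the endo approach, and pair a furan with an aliphatic aldehyde. Energies are electronic energies at ωB97M-V/def2-TZVP//B3LYP-D3(BJ)/def2-SVP in the gas phase; a barrier counts from the separated molecules. The card's barriers have a median of 26.1 kcal/mol; eight of ten lie between 14.3 kcal/mol and 28.6 kcal/mol. With each member left out in turn, the median of the others misses its barrier by 4.6 kcal/mol on the mean and comes within two kcal/mol for 42% of them. For this reaction the estimate, the median of the other members, is 26.3 kcal/mol. The calculation gives a barrier of 14.0 kcal/mol. Against the card's middle eight tenths this barrier lies under the span's lower end. At 12.3 kcal/mol too high, the estimate's miss is larger than the card's mean error of 4.6 kcal/mol. At the saddle point, C2-C4: between 1.83 Å and 1.95 Å in eight of ten of the card's reactions, 1.87 Å by the card's estimate, 1.94 Å in the calculation; C1-O7: between 1.90 Å and 2.07 Å in eight of ten of the card's reactions, 1.98 Å by the card's estimate, 1.96 Å in the calculation. The saddle point is central, judged by how far the bond changes have come.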